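We start at the indole, which hangs on a chloropyrimidine, and walk along the chain: `C1C[C@@H](Nc2ncc(Cl)c(-c3c[nH]c4c3cccc4)n2)CN(C1)C(c1c[cH:7][c:2]([NH:5][C:3](=[O:6])[CH:4]=C)cn1)=O`. From the pyrimidine an amine nitrogen leads into a piperidine, whose ring nitrogen carries a carbonyl, and that carbonyl sits on a pyridine. Across the pyridine, C2 bears N5, and N5 holds H5 and the carbonyl carbon C3, which carries O6 and the vinyl group through C4. Here we stop and watch C3-N5. The motion is a turn around the carbon-nitrogen bond of an N-aryl amide. The side of O6 is held by C2 before the turn and by H5 after the turn. The origin of both geometries and energies is OrbMol v2, a neural network potential.

The forecaster took the start for the better form, with the ring nearly coplanar with the amide, a ring hydrogen beside C2 touching O6 weakly, and the vinyl group clear of the ring. At the end the forecaster saw the ring pushed against C4 and forced out of plane, losing its conjugation with the nitrogen and its contact with oxygen, and judged that form a true but shallow minimum somewhat higher in energy. The barrier, in this thinking, came from breaking the overlap of the nitrogen lone pair with the carbonyl. That demand looked weaker than in a plain secondary amide, since the lone pair was already shared with an electron-poor pyridine carrying an acyl group and the vinyl group donated slightly into the carbonyl. At the transition state the lone pair could turn toward the ring, which was taken to stabilise that point and pull the barrier down further. The forecaster also pictured C3-N5 losing its partial double bond and stretching as the nitrogen pyramidalised somewhat.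

Now we put the calculation on the board. The zero is the starting form, in gas-phase electronic energy. We read a 16.2 kcal/mol barrier. The path started from one starting conformer. On the barrier the forecaster offered 15.0 kcal/mol, which is 1.2 kcal/mol too low. The end lies 3.2 kcal/mol above the start. For end minus start the forecast was 3.5 kcal/mol, 0.3 kcal/mol too high. That leaves 13.0 kcal/mol for the reverse step. The potential was trained to match ωB97M-V with def2-TZVPD.

Next we follow the atoms around the moving part. At the transition state C3-N5 stands at 1.45 Å; it is 1.37 Å before the turn and 1.38 Å after the turn. The guess of 1.44 Å for the axis at the saddle point proved 0.01 Å too short. The total of the bond angles around N5 reads about 340° at the transition state, against 360° before the turn and 360° after the turn. Just one of the two paths over the top was computed. The dihedral angle O6-C3-N5-H5 is about 180° before the turn, 68° at the saddle and about 5° after the turn. The torsion O6-C3-N5-C2 moves from about 0° before the turn to -63° at the saddle point and to about -165° after the turn. Before the turn the tilt about N5-C2, counted from flat, is about 5°, at the transition state about 30°, after the turn about 40°. A turn about N5-C2 comes with the motion. At the transition state C2 and H5 straddle the carbonyl plane and lean toward O6. At the saddle point C3-C4 stands at 1.48 Å; it is 1.49 Å before the turn and 1.49 Å after the turn.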